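`C[C:4]#[N+:6][O-:2].CO[C:3]1=[CH:5]CCCC1=O`

Five atoms make up the ring in which the bonds change: C3, C5, C4, N6 and O2. Three of them come from one molecule and two from the other. The chain of C4, N6 and O2 belongs to `C[C:4]#[N+:6][O-:2]`. In this molecule C4 carries a methyl group and is triply bonded to N6; N6 bears a positive formal charge and is singly bonded to O2, which bears a negative formal charge.

The partner, `CO[C:3]1=[CH:5]CCCC1=O`, is a six-membered carbon ring that holds one ketone carbonyl and one double bond. The double bond joins C3 and C5. C3 carries a methoxy group and is bonded directly to the carbonyl carbon. C5 carries one hydrogen and is bonded to a methylene carbon, one end of a chain of three methylene groups that runs round the ring to the carbonyl carbon.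

In the reaction, `C[C:4]#[N+:6][O-:2].CO[C:3]1=[CH:5]CCCC1=O>>CO[C@@:3]12C(=O)CCC[C@@H:5]1[C:4](C)=[N:6][O:2]2`, the new bonds C4-C5 and O2-C3 form between the two molecules, while C5-C3 drops to a single bond and C4-N6 drops to a double bond.

The product, `CO[C@@:3]12C(=O)CCC[C@@H:5]1[C:4](C)=[N:6][O:2]2`, is a fused bicycle. Its new five-membered ring runs through O2, N6, C4, C5 and C3, and it shares the C5-C3 bond with the original carbon ring. The methyl group stays on C4, which now has C5 as a neighbour. The methoxy group stays on C3, which is now bonded to O2, C5, the methoxy oxygen and the carbonyl carbon. The ketone carbonyl stands next to C3, as it did in the partner, and C5 keeps its hydrogen. N6 and O2 carry no formal charge in the product, and both C3 and C5 are drawn as stereocentres.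

51 reactions that we have computed ourselves make up a card of this reaction's class: each, as drawn, a 1,3-dipolar cycloaddition of a nitrile oxide to an alkene, each with a path that joins its two ends; all of them pair a nitrile oxide with a cyclic enone, and vary in the group on the nitrile oxide's carbon and in the group on the double-bond carbon beside the carbonyl carbon of the cyclohexenone. At ωB97M-V/def2-TZVP//B3LYP-D3(BJ)/def2-SVP in the gas phase, all energies are electronic; a barrier counts from the separated molecules. On the card the middle eight tenths of the barriers run from 8.6 kcal/mol to 14.5 kcal/mol, around a median of 12.2 kcal/mol. Tried on its own members, each left out in turn, the median of the others misses the calculated barrier by 2.0 kcal/mol on the mean; 57% of these estimates lie within two kcal/mol. This reaction's own estimate, made without it, is 12.2 kcal/mol. The calculation gives a barrier of 11.2 kcal/mol. Against the card's middle eight tenths this barrier lies inside the span. The estimate missed by 1.0 kcal/mol, too high; that is smaller than the card's mean error of 2.0 kcal/mol. At the saddle point, for C4-C5 the card's middle eight tenths run from 2.12 Å to 2.28 Å, the card's estimate is 2.21 Å, the calculated length 2.19 Å; for O2-C3 the card's middle eight tenths run from 2.20 Å to 2.56 Å, the card's estimate is 2.31 Å, the calculated length 2.57 Å. As judged by how far its bonds have changed, the saddle point is early.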